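`Cc1ccc(/[N:2]=[CH:8]/[O:1][c:7]2ccccc2)cc1`

C7-N2 has to form and C7-O1 has to break in the reaction as drawn: `Cc1ccc(/[N:2]=[CH:8]/[O:1][c:7]2ccccc2)cc1>>Cc1ccc([N:2]([CH:8]=[O:1])[c:7]2ccccc2)cc1`. The step drawn here, read from left to right, is a Chapman rearrangement. The reactant `Cc1ccc(/[N:2]=[CH:8]/[O:1][c:7]2ccccc2)cc1` is a neutral formimidate: an open chain of three atoms, O1, C8 and N2, with an aromatic ring at each end. C8 is the carbon in the middle, and it carries one hydrogen, a single bond to O1 and a double bond to N2. O1 has two neighbours, C8 and C7, and C7 belongs to an unsubstituted phenyl ring. C7 carries no hydrogen, and its two remaining neighbours are carbons of that ring. N2 also has two neighbours, C8 and a ring carbon of a tolyl group, whose methyl group stands para to N2. O1 and N2 share the neighbour C8, so C7 shifts between two atoms that are each one bond away from C8. In this step O1-C8 rises to a double bond, and C8-N2 drops to a single bond. The hydrogen on C8 stays in place, as does the tolyl group on N2. The product `Cc1ccc([N:2]([CH:8]=[O:1])[c:7]2ccccc2)cc1` is a neutral formamide. New in it are the bond C7-N2 and the carbonyl double bond O1-C8: N2 now bears the phenyl ring, the tolyl ring and the formyl carbon C8, and O1 bears C8 alone. Counted from the reactant at its lowest located minimum: electronic energies, gas phase, geometries from B3LYP-D3(BJ)/def2-SVP throughout. At B3LYP/def2-SVP this step's barrier is 46.0 kcal/mol, at B3LYP-D3(BJ)/def2-SVP 44.5 kcal/mol: a move by -1.5 kcal/mol. For that change the class's median is -0.3 kcal/mol over 102 steps computed alike; eight of ten lie between -1.2 kcal/mol and +0.2 kcal/mol; this step lies under the lower end of that span. Between B3LYP/def2-SVP and B3LYP-D3(BJ)/def2-SVP the class's median move is small, -0.3 kcal/mol: on a next step of this class computed alike it is the allowance that counts: 0.9 kcal/mol around the barrier at B3LYP/def2-SVP with the median added, as in eight of ten or more of these steps. Tried on this step: 45.7 kcal/mol expected, 44.5 kcal/mol found at B3LYP-D3(BJ)/def2-SVP: off by 1.2 kcal/mol, outside the allowance.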